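The question is what replacing bromoethane by the fluorobenzyl bromide does to the barrier when the substrate `CCCCOc1cncc(N2CCCNCCC2)c1` is alkylated at its ring nitrogen. Each step is a displacement of halide from an alkyl halide by the ring nitrogen of a pyridine-type heteroarene.

As drawn, the fluorobenzyl bromide member is `CCCCOc1cc(N2CCCNCCC2)c[n:3]c1.Fc1ccc([CH2:7][Br:4])cc1>>CCCCOc1cc(N2CCCNCCC2)c[n+:3]([CH2:7]c2ccc(F)cc2)c1.[Br-:4]`, and the bromoethane member is `CCCCOc1cc(N2CCCNCCC2)c[n:3]c1.C[CH2:7][Br:4]>>CCCCOc1cc(N2CCCNCCC2)c[n+:3]([CH2:7]C)c1.[Br-:4]`. In both, N3 is the pyridine nitrogen, with the butoxy group and the cyclic amine at the two ring positions meta to it. C7 is a methylene carbon carrying Br4. In both members N3-C7 forms and C7-Br4 breaks, and N3 bears a formal positive charge in the product. The one change sits on C7: a methyl group in bromoethane, a benzene ring with fluorine para to C7 in the fluorobenzyl bromide.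

The forecaster reasoned that two neutral partners must develop separated charge at the transition state. The ring on C7 should stabilise partial positive charge there through its pi system. The benzylic carbon-bromine bond should also be weaker. Against this, the forecaster expected the ring to attract the substrate strongly among the reactants, and that attraction should be partly lost at the transition state. The forecaster concluded that the fluorobenzyl bromide member would have the lower barrier and guessed the size of the gap.

The measure is electronic energy in the gas phase, the zero the complex of the two partners, save where noted. The source of geometries and energies is the neural network potential OrbMol v2. For the barriers of the two members, the blind forecast that the fluorobenzyl bromide member would have the lower barrier holds: the barrier for the bromoethane member, 31.8 kcal/mol, is higher than that for the fluorobenzyl bromide member, 26.5 kcal/mol. In the calculation, the barrier of the fluorobenzyl bromide member lies 5.3 kcal/mol below that of the bromoethane member. The blind forecast of 4.0 kcal/mol for the gap by which the fluorobenzyl bromide member would lie below the other, came out 1.3 kcal/mol too small. Only one starting conformer was followed.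

What do the two transition states look like around C7, the atom that carries the change? N3-C7 at the transition state of the bromoethane member, 1.96 Å, and that bond at the transition state of the fluorobenzyl bromide member, 1.97 Å, are about the same. For the bond that breaks, the optimised structures have C7-Br4 at 2.52 Å at the transition state of the bromoethane member and C7-Br4 at 2.55 Å at the transition state of the fluorobenzyl bromide member. The potential was trained to reproduce ωB97M-V/def2-TZVPD results.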